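Two drawings, read the way a synthetic chemist reads any scheme: the first reaction, `C=C[CH2:6][O:9][CH:14](C)[C:3](N)=O>>C=C/[CH:6]=[O+:9]\[CH-:14]C.N[CH:3]=O`, and the second reaction, `C=[CH:5][CH:13](C)[O:4][NH:10][CH:2]=O>>[H]/[N:10]=[O+:4]/[CH-:13]C.C=[CH:5][CH:2]=O`. Both starting materials are short open chains without a ring. Each has a vinyl group at one end, a carbonyl group at the other end and an oxygen inside the chain. Each also has a methyl group on a carbon next to that oxygen. The eye then goes to the arrow: what leaves the chain, and what stays on it?

Start with the first reaction. What goes in is an allyl ether. O9 links the methylene carbon C6 of the allyl group to C14. C6 carries the vinyl group and two hydrogens, and H6 is one of these two. C14 carries a methyl group, a hydrogen and a primary amide, whose carbon is C3. Walking along the chain from the vinyl end, the atoms run C6, O9, C14, C3.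

Now watch H6. C6-H6 breaks and C3-H6 forms, which moves that hydrogen from the methylene carbon to the amide carbon, with O9 and C14 lying between the two in the chain. C14-C3 breaks in the same step. The amide comes away from the chain as formamide, with the former H6 on C3 where C14 used to be. The amino group and the carbonyl oxygen stay on C3 throughout.

The remaining fragment holds the vinyl group, C6, O9, C14 and the methyl group. C6 and O9 are drawn with a double bond between them, O9 bears a plus charge and C14 a minus charge. Three things stand at the end that were absent at the start: a carbon-hydrogen bond on the amide carbon, a double bond at the oxygen, and the pair of formal charges.

Each barrier is counted from the minimum at the reactant end of the path; all stand at ωB97M-V/def2-TZVP on geometries from B3LYP-D3(BJ)/def2-SVP in the gas phase. Zero-point and thermal terms come from a frequency calculation at B3LYP-D3(BJ)/def2-SVP, at 298.15 K. For the first reaction, in kcal/mol: 82.7 in electronic energy, 78.3 with zero-point energy, 78.4 as an enthalpy, 78.4 as a free energy (harmonic, 1 atm), 78.1 as a free energy (low modes after Grimme, 1 M).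

The second reaction starts from another chain altogether. Its atoms run C5, C13, O4, N10, C2, with C5 the inner carbon of the vinyl group. C13 carries that vinyl group, a methyl group and a hydrogen. O4 joins C13 to N10, a nitrogen with a hydrogen of its own, and C2 is the formyl carbon on N10.

In this scheme the group that moves is the vinyl group. C13-C5 breaks, N10-C2 breaks, and C2-C5 forms. The formyl carbon leaves the nitrogen and takes up the vinyl group, and the fragment that comes away is acrolein. The other fragment holds N10 with its hydrogen, O4, C13 and the methyl group. N10 and O4 are drawn with a double bond between them, O4 bears a plus charge and C13 a minus charge. New at the end are a carbon-carbon bond from the vinyl group to the formyl carbon, a double bond at the oxygen, and the pair of formal charges.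

The barrier of the second reaction, kind by kind, in kcal/mol: 81.5 (electronic energy), 79.7 (with zero-point energy), 79.2 (enthalpy), 80.6 (free energy, harmonic, 1 atm), 80.4 (free energy, low modes after Grimme, 1 M). From 1 atm to 1 M neither free-energy barrier moves: in each reaction one species becomes one saddle point. The low modes' treatment after Grimme moves the first reaction's barrier by -0.3 and the second's by -0.2 kcal/mol in the last step, apart from the standard state.

Lay the two drawings next to each other. Each chain breaks at the carbon next to its oxygen, and each scheme ends with a plus charge on oxygen and a minus charge on the neighbouring carbon, beside a fragment that carries a carbonyl group. The group that travels is a hydrogen in the first reaction and a vinyl group in the second reaction. The oxygen of the first reaction sits between two carbons, that of the second reaction between a carbon and a nitrogen. The drawings differ in other ways too, starting with the amide at the end of one chain and the formyl group on nitrogen at the end of the other.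

Side by side, one or more of the bonds that form or break in the first reaction end at a hydrogen atom, in the second reaction none does; both start from one molecule and end as more than one; the two are paired because their electronic barriers lie within 5.0 kcal/mol, their heavy atoms within three, they share no molecule and are not of one class. The first reaction's barrier is the higher by 1.2 kcal/mol in electronic energy and the lower by 2.3 kcal/mol in free energy (low modes after Grimme, 1 M): the two have changed places. Zero-point energy gives -2.6, the step to enthalpy +0.6, the step to free energy -1.4 and the last step -0.1 kcal/mol to the first reaction's barrier less the second's; a plus raises the first reaction's barrier against the second's. The largest of the four parts is that of zero-point energy; among pairs of this kind (a hydrogen at the changing bonds in one reaction alone; both from one molecule to more than one) chosen as this one is, computed alike, in which one step leads at all, it is that step in 81 of every 100; the parts of zero-point energy and of the step to enthalpy have opposite signs. Adding zero-point energy moves the first reaction's barrier by -4.4 and the second reaction's by -1.8 kcal/mol: the first reaction's step is the lower.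

C6-H6 sits on the methylene carbon between the vinyl group and O9, at the allyl end of the ether as drawn. The drawings show eleven bonds to hydrogen at the start of the first reaction and nine at the start of the second. Above 2,500 cm-1 the first reaction has eleven modes in the reactant and ten at the saddle point, the second nine and nine; in both the first count equals the number of bonds to hydrogen atoms; the first reaction has one such mode fewer at its saddle point and one bond to hydrogen that breaks, C6-H6; the second reaction has none fewer and none that breaks. The modes above 2,500 cm-1 move the first reaction's barrier by -4.1 and the second's by -0.1 kcal/mol: the first reaction's part is the lower; all other modes together move the first's by -0.3 and the second's by -1.7 kcal/mol. The zero-point step is the lower where a hydrogen is among the atoms whose bonds form or break, as in 82 of 100 pairs of this kind; here every pair of the kind is counted, whichever step leads, and only the two zero-point steps are compared. In the first reaction one stretch of a bond to hydrogen, a mode above 2,500 cm-1, is there in the reactant and not at the saddle point: that of the bond that breaks; its zero-point energy comes off the barrier; all other modes together close again 1.4 kcal/mol of the gap of 4.0 kcal/mol that the modes above 2,500 cm-1 put between the two zero-point steps.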